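The nitrile oxide `C[C:2]#[N+:5][O-:3]` carries a methyl group on C2, and its chain of three reacting atoms runs from C2 through N5 to O3, with the formal positive charge on N5 and the negative one on O3. The alkene `CC[C:4](C(=O)OC)=[CH2:9]` has an unsubstituted methylene end, C9, while C4 bears both an ethyl group and the methyl ester group. In the product `CC[C@@:4]1(C(=O)OC)[O:3][N:5]=[C:2](C)[CH2:9]1` the bonds C2-C9 and O3-C4 are new bonds, so a ring closes, and C4 becomes a quaternary stereocentre attached to ethyl, ester and ring oxygen. At the transition state the reacting atoms form a ring of five atoms, and the ester carbonyl group is s-cis to the reacting C4-C9 double bond.

The forecaster reasoned that the ester on the double bond should speed the addition, while the ethyl group on the same carbon would work against it. It reasoned that the s-cis arrangement would bring the carbonyl oxygen and the incoming dipole oxygen to the same side, and that some repulsion and some loss of conjugation would add to the barrier. For the reaction energy the forecaster argued that trading weak pi bonds for two sigma bonds and a ring should release much energy, and that the quaternary centre and the lost conjugation of alkene and ester would trim the release.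

A convention comes before any number: energies are given in electronic energy at ωB97M-V/def2-TZVP//B3LYP-D3(BJ)/def2-SVP in the gas phase, unless something else is named, and a barrier is counted from the separated molecules. For the saddle point the calculation finds a 10.5 kcal/mol barrier in electronic energy above the separated molecules at ωB97M-V/def2-TZVP//B3LYP-D3(BJ)/def2-SVP in the gas phase. On the height of the climb, the blind forecast of 13.0 kcal/mol for the barrier in electronic energy above the separated molecules at ωB97M-V/def2-TZVP//B3LYP-D3(BJ)/def2-SVP in the gas phase was 2.5 kcal/mol too high. The ring closure comes with a -48.5 kcal/mol reaction energy in electronic energy between the separate, relaxed molecules of the two sides at ωB97M-V/def2-TZVP//B3LYP-D3(BJ)/def2-SVP in the gas phase. The blind forecast of -43.0 kcal/mol for the reaction energy in electronic energy between the separate, relaxed molecules of the two sides at ωB97M-V/def2-TZVP//B3LYP-D3(BJ)/def2-SVP in the gas phase was 5.5 kcal/mol too high.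

The same saddle point can be quoted in other kinds of energy. With the vibrational ground state included, going from electronic energy to electronic energy with zero-point energy at B3LYP-D3(BJ)/def2-SVP in the gas phase moves the barrier, counted from the separated molecules, by 0.8 kcal/mol, which counts as about the same. One kind onward, going from electronic energy to enthalpy at B3LYP-D3(BJ)/def2-SVP in the gas phase moves the barrier, counted from the separated molecules, by 0.3 kcal/mol, which counts as about the same. The harmonic free energy yields a 23.1 kcal/mol barrier in free energy (harmonic, 1 atm) above the separated molecules at ωB97M-V/def2-TZVP//B3LYP-D3(BJ)/def2-SVP in the gas phase. In the treatment of low modes after Grimme, the entropy of each vibration is placed between that of a harmonic oscillator and that of a free rotor, closer to the rotor the softer the vibration, while zero-point energy and enthalpy remain harmonic. This treatment leads to a 23.6 kcal/mol barrier in free energy (low modes after Grimme, 1 atm) above the separated molecules at ωB97M-V/def2-TZVP//B3LYP-D3(BJ)/def2-SVP in the gas phase. With the other standard state the result is a 21.7 kcal/mol barrier in free energy (low modes after Grimme, 1 M) above the separated molecules at ωB97M-V/def2-TZVP//B3LYP-D3(BJ)/def2-SVP in the gas phase.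

From where is the barrier counted? Seen from the complex of the two partners, the step has a 16.9 kcal/mol barrier in electronic energy above the complex of the two partners at ωB97M-V/def2-TZVP//B3LYP-D3(BJ)/def2-SVP in the gas phase. In free energy the same zero goes with a 19.0 kcal/mol barrier in free energy (harmonic, 1 atm) above the complex of the two partners at ωB97M-V/def2-TZVP//B3LYP-D3(BJ)/def2-SVP in the gas phase. As to the distance between the two zeros, counted from the complex of the two partners the barrier in electronic energy at B3LYP-D3(BJ)/def2-SVP in the gas phase is 8.6 kcal/mol higher than counted from the separated molecules. One caution: in a basis of this size each partner borrows the other's basis functions once the two are close, which lowers the complex and the transition state by a few kcal/mol against the separated molecules (basis-set superposition).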